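`O=C(O)c1cc([N+](=O)[O-])c(N[CH2:3][c:9]2cc3ccccc3[n:7][c:5]2-[c:4]2[cH:2]ccc[c:10]2[OH:11])c(S(=O)(=O)[NH2:8])c1`

The bond that turns is C5-C4. It ties the pyridine half of a quinoline to a hydroxyphenyl ring. I draw the whole molecule before anything else. `O=C(O)c1cc([N+](=O)[O-])c(N[CH2:3][c:9]2cc3ccccc3[n:7][c:5]2-[c:4]2[cH:2]ccc[c:10]2[OH:11])c(S(=O)(=O)[NH2:8])c1` What happens here is the passage of two joined aromatic rings through a common plane. I want the numbers for that path, and I note where they come from. Behind coordinates and energies stands a neural network potential, OrbMol v2. Now I read the drawing around the turning bond. Of the four atoms beside the axis, N7 is bare, C9 bears a methylene carbon, C2 bears a hydrogen and C10 bears a hydroxy group. I give those hydrogens their labels. The one on C2 is H2. The one on O11 is H11. H3 is one of the methylene hydrogens.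

Then I follow the chain outward. Past the methylene carbon comes an amine nitrogen, and then a benzene ring. That ring holds a carboxylic acid, a nitro group and a sulfonamide. H8 sits on the sulfonamide nitrogen. The chain is long, and it hangs on the quinoline side.

The drawing leaves much open. Which atoms pass which on the way through? How far do the ring planes come together? What happens to H3 and H2 as they meet? Does N7 get near H11? Does the turning bond change its length? Does H8 keep to O11? Does the hydroxy group stay put? How high does the barrier lie, and where does the end lie? Is the other way through covered as well?

I begin with the rings. The angle between the two ring planes goes from about 45° at the start to 6° in the transition structure and to about 40° at the end. The torsion C9-C5-C4-C10 measures -174° in the transition structure. The passing comes next. At the saddle point C9 faces C2 and N7 faces C10. At the saddle point, where C9 meets C2, H3···H2 is down to 1.83 Å. Where N7 passes C10, N7···H11 closes to 1.62 Å at the transition state. I check the bond itself. At the start C5-C4 is 1.49 Å, at the saddle point 1.49 Å, at the end 1.48 Å. Then I go out to the far end of the chain. H8···O11 runs from 2.1 Å through 4.8 Å at the saddle point to 6.7 Å. The group joined through C10-O11 turns as well.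

Now the energies, and I note their pedigree. The potential approximates ωB97M-V with def2-TZVPD. I keep one scale for all of them. The zero is the starting form, in gas-phase electronic energy. I find a 7.7 kcal/mol barrier on the way up. The path began from a single starting conformer. The end lies 5.1 kcal/mol above the start. That leaves 2.6 kcal/mol for the reverse step. I close with the other way through. The passage with C9 facing C10 was not computed.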